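How high is the barrier that separates the two structures of this step? The reaction as drawn is `O=C1c2c(O)cc(cc2O[C@@H](C1)c1cc(c(O)c([c:5]1)OC[CH:1]=[CH2:3])O)O[C@@H]1O[C@@H]([C@H]([C@@H]([C@H]1O)O)O)CO>>O([C@@H]1O[C@H](CO)[C@@H](O)[C@@H]([C@H]1O)O)c1cc2c(c(c1)O)C(C[C@H](O2)c1cc(c(O)c2OC[C@H:1]([CH2:3])[c:5]12)O)=O`. What happens here is a closure of a five-membered ring by an aryl radical at an allyl group. In the reactant, C5 is the ring carbon that bears the unpaired electron. One ring neighbour of C5 carries the allyloxy group, whose oxygen is linked through a methylene carbon to C1, and C1 is doubly bonded to the terminal carbon C3. The other ring neighbour of C5 carries a fused ring system that holds the ketone and a sugar, and two hydroxyl groups sit on the aromatic ring of C5. One new bond is needed: C1-C5 forms. C3-C1 becomes a single bond, and in the product the unpaired electron sits on C3, a methylene carbon outside the new ring. How far apart do C1 and C5 stand at the transition state, and what has become of the double bond there? The reactant has C3-C1 at 1.32 Å at the path's start. The transition state has a C1-C5 length of 2.36 Å at the saddle point and C3-C1 measuring 1.34 Å in the transition structure. The product has C1-C5 at 1.53 Å at the product end and C3-C1 measuring 1.49 Å at the path's product end. What remains is the energy. For the numbers that come next, the zero is the minimum on the reactant side, in gas-phase free energy (298 K, 1 atm, low modes after Grimme). A neural network potential named OrbMol v2 provided both energies and geometries. In the calculation, the step has a barrier that comes to 3.8 kcal/mol. Where does the step finish in energy? The computed step has a reaction energy that comes to -32.1 kcal/mol between the path's two minima. The path was traced from one initial conformer. The potential was trained to match ωB97M-V with def2-TZVPD.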